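`COc1ccccc1[C:9]1=[CH:5][C@@H:2](C)[N:3]=[N:7][CH2:1]1`

Let us read the board. C2 carries a methyl group and a hydrogen and is joined to N3. C1 is a plain methylene joined to N7 and to C9. C9 carries the methoxyphenyl group and a double bond to C5, and C5 is joined to C2. The ring has six members as drawn. We write the step out from left to right: `COc1ccccc1[C:9]1=[CH:5][C@@H:2](C)[N:3]=[N:7][CH2:1]1>>COc1ccccc1[C:9](/[CH:5]=[CH:2]/C)=[CH2:1].[N:3]#[N:7]`.

As drawn, two bonds break: C2-N3 and C1-N7. C5-C9 drops to a single bond, while C2-C5 and C9-C1 rise to double bonds. N3 and N7 leave as dinitrogen. The step drawn here, read from left to right, is a retro-Diels-Alder loss of dinitrogen from a 3,6-dihydropyridazine to a diene.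

From the structures alone the forecaster reasoned that the dinitrogen triple bond would be far stronger than anything lost. It expected a strongly favourable step, so the transition state should come early. The forecaster argued that the carbon-nitrogen bond at the methyl-bearing C2 would be the weaker one. Radical or cationic character at C2 should be stabilized by the methyl group and by allylic overlap with C5-C9. The forecaster concluded that C2-N3 would lengthen ahead of C1-N7. It pictured a single stage with no intermediate and one transition state. The forecaster thought that both carbon-nitrogen bonds would have to stretch against their considerable strength, and that this would set the height of the barrier.

Now we walk the path from the reactant end. The level is B3LYP-D3(BJ)/def2-SVP in the gas phase and the energies are given in electronic energy, unless something else is named; a barrier is counted from the minimum at the reactant end of the path. Bond orders are Wiberg bond orders in the IAO basis and charges are IAO charges.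

How many stages does the path run in? The blind forecast that the path would run in one stage holds: the path has a single stage.

Our eye goes to C2-N3 and C1-N7. 24% into the stretch of the path in which the bonds change, the electronic energy at B3LYP-D3(BJ)/def2-SVP in the gas phase stands at 9.2 kcal/mol above the minimum at the reactant end of the path; C2-N3 is 1.85 Å long (bond order 0.60), C1-N7 is 1.73 Å long (0.69).

Where does the transition state lie? The transition state comes at 28% of the stretch of the path in which the bonds change. The blind forecast that the transition state would be early holds: judged by how far the bond changes have come, the transition state is early.

For the climb the calculation gives a barrier in electronic energy above the minimum at the reactant end of the path at B3LYP-D3(BJ)/def2-SVP in the gas phase that comes to 9.4 kcal/mol. Right beside it we set a barrier in electronic energy above the minimum at the reactant end of the path at ωB97M-V/def2-TZVP//B3LYP-D3(BJ)/def2-SVP in the gas phase that comes to 12.6 kcal/mol. On the height, the blind forecast of 30.0 kcal/mol for the barrier in electronic energy above the minimum at the reactant end of the path at B3LYP-D3(BJ)/def2-SVP in the gas phase lies 20.6 kcal/mol over the calculated value.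

What about the sequence of C2-N3 and C1-N7? The blind forecast that C2-N3 would change before C1-N7 along the path has the numbers leaning in its favour: just before the transition state they put C2-N3 ahead, though not by enough on every measure for a firm call.

Then we look at C2-N3 and C1-N7 once more. 99% into the stretch of the path in which the bonds change, the electronic energy at B3LYP-D3(BJ)/def2-SVP in the gas phase stands at 21.8 kcal/mol below the minimum at the reactant end of the path; C2-N3 is 2.51 Å long (bond order 0.05), C1-N7 is 2.54 Å long (0.05). At 99% of that stretch the path is not yet at its end: the energy there lies 9.0 kcal/mol above the minimum at the product end of the path. The step has a reaction energy of -30.8 kcal/mol in electronic energy between the minima at the two ends of the path at B3LYP-D3(BJ)/def2-SVP in the gas phase.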